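What happens in this step, `C[N+:2](=[CH2:8])[C-:9](C#N)[C:7](C)=[O:1]>>C[N:2]1[CH2:8][O:1][C:7](C)=[C:9]1C#N`, and what does its barrier tell me for the next one of its kind? The step drawn here, read from left to right, is a ring closure of an acyl azomethine ylide to a 4-oxazoline. The one bond to be made is C8-O1, and no drawn bond breaks. In the open-chain reactant, N2 carries the positive charge and bears a methyl group, a double bond to the methylene carbon C8 and a single bond to C9. C9 carries the negative charge and bears a cyano group and the acetyl carbon C7, which has a methyl group and a double bond to O1. C8-O1 closes a five-membered ring of N2, C8, O1, C7 and C9, and both formal charges are gone. In that ring, N2-C8 and C7-O1 drop to single bonds, and C9-C7 rises to a double bond. On geometries from B3LYP-D3(BJ)/def2-SVP throughout: electronic energies in the gas phase, with barriers from the reactant at its lowest located minimum. The barrier of this step: 9.6 kcal/mol at B3LYP-D3(BJ)/def2-SVP; 9.2 kcal/mol at B3LYP-D3(BJ)/def2-TZVP; the move, -0.4 kcal/mol. The moves of 55 steps computed alike in its class have the median -0.4 kcal/mol; eight of ten moves range from -1.2 kcal/mol to +0.2 kcal/mol: this step lies inside that span. Little comes from the class's median move, -0.4 kcal/mol, so look to the allowance; what carries over to a next step computed alike is the barrier at B3LYP-D3(BJ)/def2-SVP plus the class's median, with an allowance of 0.8 kcal/mol, as an estimate of the barrier at B3LYP-D3(BJ)/def2-TZVP: eight of ten or more of the steps counted came within the allowance. The bare distance between this step's two barriers is 0.4 kcal/mol; the sum with the median is 9.2 kcal/mol, 0.0 kcal/mol the distance left: within the allowance. This step belongs to the 55 steps counted.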